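`CC[C:8](=[O:2])[C@@:3]([O-:9])([CH2:7]C)[O:6]C`

Start with the reactant as drawn. C8 is a ketone carbon: it carries O2 by a double bond, an ethyl group, and C3. Its neighbour C3 has four different groups around it: the alkoxide oxygen O9, the methoxy oxygen O6, the methylene carbon C7 of a second ethyl group, and C8. Each of the two central carbons therefore bears one ethyl group, and neither side of the reaction holds a ring.

The reaction as drawn is `CC[C:8](=[O:2])[C@@:3]([O-:9])([CH2:7]C)[O:6]C>>CC[C:8]([O-:2])([C:3](=[O:9])[O:6]C)[CH2:7]C`.

The step drawn here, read from left to right, is a 1,2-shift of a carbon group in the alkoxide adduct of an aliphatic 1,2-diketone, the migration step of the benzilic ester rearrangement.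

The drawing on the right has C7 bonded to C8. So C7-C8 forms and C3-C7 breaks. C8 now carries two ethyl groups, O2 and C3, and O2 has become the alkoxide oxygen. C8-O2 drops to a single bond. O9-C3 rises to a double bond, and C3 with O9 and the methoxy group makes up a methyl ester group. The methoxy group stays on C3, and the ethyl group that began on C8 stays there too.

The path comes next, and the bond orders are of Wiberg's kind, in the IAO basis and the charges are IAO charges. As for the energies, the level is B3LYP-D3(BJ)/ma-def2-SVP (with p functions on hydrogen) in a conductor-like polarizable continuum model of water, the energies are given in electronic energy and a barrier is counted from the minimum at the reactant end of the path, unless something else is named; the geometries were optimised in that medium too.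

C7 is the atom to look at, with its contacts to C3 and C8.

3% of the way along the stretch of the path in which the bonds change, the electronic energy at B3LYP-D3(BJ)/ma-def2-SVP (with p functions on hydrogen) in a conductor-like polarizable continuum model of water lies 6.3 kcal/mol above the minimum at the reactant end of the path; C7-C8 measures 2.38 Å (bond order 0.03), C3-C7 measures 1.61 Å (0.87).

Where does the transition state lie? The transition state lies at 44% of the stretch of the path in which the bonds change.

Is that transition state early, central or late, judged by C7-C8 and C3-C7? At the transition state the two forming and breaking bonds stand, on average, at 43% of their change in bond order; under 40% counts as early and over 60% as late, so it is central; the per cent of the stretch measures something else, the place on the way.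

Back to C7 and its two partners, C3 and C8.

44% of the way along the stretch of the path in which the bonds change, the electronic energy at B3LYP-D3(BJ)/ma-def2-SVP (with p functions on hydrogen) in a conductor-like polarizable continuum model of water lies 18.8 kcal/mol above the minimum at the reactant end of the path; C7-C8 measures 2.25 Å (bond order 0.27), C3-C7 measures 2.10 Å (0.40).

From the point at 44% of that stretch the energy has 25.8 kcal/mol yet to fall to the minimum at the product end of the path.

The calculation gives a reaction energy of -7.0 kcal/mol at B3LYP-D3(BJ)/ma-def2-SVP (with p functions on hydrogen) in a conductor-like polarizable continuum model of water, in electronic energy, between the minima at the two ends of the path.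

How high is the barrier for the passage of C7 from C3 to C8? The climb comes out as an 18.8 kcal/mol barrier at B3LYP-D3(BJ)/ma-def2-SVP (with p functions on hydrogen) in a conductor-like polarizable continuum model of water, in electronic energy, above the minimum at the reactant end of the path, set beside a 22.6 kcal/mol barrier at ωB97M-V/def2-TZVP//B3LYP-D3(BJ)/ma-def2-SVP (with p functions on hydrogen) in a conductor-like polarizable continuum model of water, in electronic energy, above the minimum at the reactant end of the path.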